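Read off the drawing, one ring carbon carries both a nitro group and a methyl group: `C1CC[C:2]([CH3:1])([N+:3](=[O:4])[O-:6])C1>>C1CC[C:2](=[CH2:1])C1.[N:3](=[O:4])[OH:6]`. As drawn, from left to right, this step is a five-centre loss of nitrous acid from a nitroalkane.

The starting molecule is `[CH3:1][C:2]1([N+:3](=[O:4])[O-:6])CCCC1`. Its carbon skeleton is a five-membered ring with one methyl branch. C2 is the ring carbon at the branch point. It has four bonds to heavy atoms: two to its ring neighbours, one to the methyl carbon C1 and one to the nitrogen N3. It carries no hydrogen. C1 has three hydrogens, and H1 is one of these three. N3 carries two oxygens, O4 and O6. As drawn, N3 bears a formal positive charge, O6 bears a formal negative charge, and O4 is the doubly bonded oxygen. These two charges sit on neighbouring atoms, and the molecule as a whole is neutral. The other ring carbons are plain methylene groups with no substituents, and none of them takes part in a bond change.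

Reading from left to right, two bonds break: H1-C1 and C2-N3. One bond forms: H1-O6. The hydrogen H1 therefore changes partners, from the carbon C1 to the oxygen O6. C1-C2 rises to a double bond. On both sides of the arrow, the drawing joins N3 to O4 by a double bond and N3 to O6 by a single bond, while the formal charges on N3 and O6 are absent on the right.

Two neutral molecules stand on the right. In `[CH2:1]=[C:2]1CCCC1`, the ring carbon C2 bears a double bond to a methylene end, C1, which now has two hydrogens. In `[O:4]=[N:3][OH:6]`, the new hydroxyl group is O6 with the former H1 on it.

In this class one molecule passes through the saddle point; level, geometries and harmonic frequencies: B3LYP-D3(BJ)/def2-SVP; an ideal gas, 298.15 K, 1 atm; barriers count from the reactant at its lowest located minimum. From electronic to Gibbs free energy a barrier adds three changes: zero-point energy, thermal enthalpy, and entropy times minus the temperature. This reaction's barrier: 41.8 kcal/mol in electronic energy, 36.5 kcal/mol in free energy; the correction is -5.3 kcal/mol. The entropy term alone comes to -0.4 kcal/mol: a single molecule keeps its translation and nearly all its rotation on the way to the saddle point. Over 37 counted reactions of the class: a median of -5.2 kcal/mol, -5.7 kcal/mol to -4.7 kcal/mol for four in five; here it lies inside that range. A margin of 0.5 kcal/mol around the electronic barrier less 5.2 kcal/mol took in at least four in five of these reactions: keep it for a further reaction. Here: 41.8 kcal/mol less 5.2 kcal/mol leaves 36.6 kcal/mol, against 36.5 kcal/mol computed: 0.1 kcal/mol apart, inside the margin.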